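`CO[C:6]1=[C:4](C)[N:8](C)[C:3](=[O:9])[C:5]1=[O:7]`

The forecaster's first thought on seeing the structures: the ring should shed C3 as carbon monoxide, and both bonds to C3 should go in one motion.

I check that against the drawing. The reactant `CO[C:6]1=[C:4](C)[N:8](C)[C:3](=[O:9])[C:5]1=[O:7]` has a five-membered ring. C3 carries O9 and C5 carries O7. These two carbonyl carbons are joined directly. C6 bears the methoxy group, C4 bears a methyl group and N8 bears another. C6 and C4 share the drawn double bond.

Two bonds break: N8-C3 and C3-C5. C3 leaves with O9 as `[C-]#[O+]`. The open chain left behind is `C/[N:8]=[C:4](\C)[C:6](=[C:5]=[O:7])OC`. C5-C6 rises to a double bond, and that gives the ketene. N8-C4 rises to a double bond, and that gives the imine. C6-C4 drops to a single bond, and C3-O9 rises to a triple bond. I commit to that reading of the drawing.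

The forecaster reasoned that a bond between two carbonyl carbons should be weak and polarised, so C3-C5 should stretch furthest. It expected N8-C3 to be the stronger bond because the nitrogen lone pair would donate into the C3 carbonyl. The forecaster concluded that N8-C3 would be stretched only moderately, and it expected C3-C5 to be well elongated.

The forecaster reasoned that two sigma bonds would break and only pi bonds would be gained. It judged that carbon monoxide would be a good but unremarkable leaving fragment. The forecaster inferred a figure for the barrier from those two points.

The forecaster pictured the ring as substantially opened at the transition state, with the carbon monoxide still attached and the ketene still bent. It concluded that the transition state would be central, midway between reactant and products.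

Now I open the calculation. I start with distances, one bond at a time.

Take N8-C3. The optimised structures have an N8-C3 distance of 1.38 Å at the reactant end of the path and an N8-C3 distance of 2.16 Å at the transition state. The forecast of 1.75 Å for N8-C3 was 0.41 Å too short.

Then C3-C5. Here I read a C3-C5 distance of 1.57 Å at the reactant end of the path and a C3-C5 distance of 2.38 Å at the transition state. For this second distance, the forecast of 2.05 Å for C3-C5 was 0.33 Å too short.

What motion carries the molecule over the saddle point? The computed structure has a single imaginary frequency of 190i cm-1. I look at how that mode divides between the two bonds. Of the stretching of the two breaking bonds in the imaginary mode, N8-C3 makes up 43%. Of the stretching of the two breaking bonds in the imaginary mode, C3-C5 makes up 57%.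

Distances are settled, so I move to the bonding itself. Charges are IAO charges and bond orders are Wiberg bond orders in the IAO basis, at B3LYP-D3(BJ)/def2-SVP. For the two bonds on their way out, I write down N8-C3 with a bond order of 0.28 at the transition state and C3-C5 with a bond order of 0.18.

What about the three skeleton bonds that remain? They stand at N8-C4 with a bond order of 1.71, C5-C6 with a bond order of 1.47 and C6-C4 with a bond order of 1.12. The two carbon-oxygen bonds show C3-O9 with a bond order of 2.35 and C5-O7 with a bond order of 2.02.

One atom deserves a check, the carbon that departs. I find C3 with a charge of 0.38 e at the reactant end of the path and C3 with a charge of 0.16 e at the transition state.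

How far along are the two bonds that break? N8-C3 has covered 78% of the way to its product bond order. C3-C5 has covered 79% of the way to its product bond order. The two breaking bonds have made 79% of their change in bond order on average. Along the path the bonds change in one stage. On the position of the saddle point, the blind forecast that the transition state would be central does not hold: the transition state is late.

That leaves the energies. Energies are given in electronic energy at ωB97M-V/def2-TZVP//B3LYP-D3(BJ)/def2-SVP in the gas phase, unless something else is named, and a barrier is counted from the minimum at the reactant end of the path.

I begin with the step as a whole, which has a reaction energy in electronic energy between the minima at the two ends of the path at ωB97M-V/def2-TZVP//B3LYP-D3(BJ)/def2-SVP in the gas phase that comes to 36.9 kcal/mol.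

Now the two continuum media, each tested at one level. Going from the gas phase to the SMD (solvation model based on density) continuum model of toluene at B3LYP-D3(BJ)/def2-SVP, in electronic energy, raises the barrier, counted from the minimum at the reactant end of the path, by 4.1 kcal/mol. Going from the gas phase to the SMD (solvation model based on density) continuum model of acetonitrile at B3LYP-D3(BJ)/def2-SVP, in electronic energy, raises the barrier, counted from the minimum at the reactant end of the path, by 6.2 kcal/mol.

Last question: how high is the climb in the gas phase? The barrier in electronic energy above the minimum at the reactant end of the path in the gas phase, always with the saddle point and the minima on both sides as optimised at B3LYP-D3(BJ)/def2-SVP, comes to 52.7 kcal/mol at B3LYP-D3(BJ)/def2-SVP, 49.3 kcal/mol at B3LYP-D3(BJ)/6-31G(d), 52.9 kcal/mol at ωB97X-D/6-311+G(d,p), 58.8 kcal/mol at ωB97X-D/def2-SVP and 49.2 kcal/mol at ωB97M-V/def2-TZVP. The blind forecast of 32.0 kcal/mol for the barrier in electronic energy above the minimum at the reactant end of the path at ωB97M-V/def2-TZVP//B3LYP-D3(BJ)/def2-SVP in the gas phase was 17.2 kcal/mol too low.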